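`c1cccc(c1Cl)[C@@H:11]([N:9]=C(C)C)[c:5]1[c:1]([cH:10]cc([cH:2]1)Cl)-[n:7]1[c:12](nn[c:6]1[CH3:13])[CH3:8]`

The part that moves is the single bond N7-C1, which joins a five-membered triazole ring to a benzene ring in this molecule: `c1cccc(c1Cl)[C@@H:11]([N:9]=C(C)C)[c:5]1[c:1]([cH:10]cc([cH:2]1)Cl)-[n:7]1[c:12](nn[c:6]1[CH3:13])[CH3:8]`

The step is a turn around the bond that joins two aromatic rings, through the plane. Of the four atoms beside the axis, C12 bears a methyl group, C6 bears a methyl group, C5 bears a branched alkyl carbon and C10 bears a hydrogen. That branched carbon is C11, bonded to C5, to the imine nitrogen N9, to a chlorophenyl ring and to H11. The benzene ring also carries a chlorine on the carbon opposite C1. Energies and structures are those of a neural network potential named OrbMol v2.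

Working from the drawing alone, the forecaster first considered the resting shape of the molecule. The rings were judged to begin almost at right angles, since any flattening pushed the C6 methyl toward the branched carbon on C5, while conjugation across the bond was too weak to compete. Passage through the plane, the forecaster reasoned, forced both contacts at once: the C12 methyl against the hydrogen on C10, a mild one, and the C6 methyl against the substituent on C5, a severe one. The branched carbon was pictured turning until H11 pointed at the methyl, sending the imine and chlorophenyl groups out of the plane, while the methyls rotated to stagger their hydrogens. The forecaster also anticipated that N7-C1 stretched and that both rings splayed and bent out of plane. Finally, the wide outer angles of the five-membered ring were taken to hold the methyls further back than a six-membered ring did, and this relief, set against the three blocking groups, led to a moderately high barrier.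

The answer now takes the calculated path in order, geometry first and energy afterwards. At the transition state C12 faces C10 and C6 faces C5. The torsion C12-N7-C1-C5 is 170° at the transition state. The twist about N7-C1 moves from about 85° in the form it leaves to 8° in the transition structure and to about 70° in the form it reaches. For the twist at the start the forecast came to 81°, about 4° too narrow.

How near do the atoms come during the passage? Where C12 passes C10, the nearest approach is H8···H10 at 1.87 Å, and at the transition state, where C6 meets C5, H13···H11 is down to 1.81 Å.

What happens at the branched carbon? The dihedral angle N9-C11-C5-C2 measures 69° at the transition state, and a turn about C11-C5 comes with the motion.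

How does the framework around the axis respond? In the form it leaves N7-C1 is 1.43 Å, at the saddle point 1.45 Å, in the form it reaches 1.43 Å. The angle N7-C1-C10 goes from 119° in the form it leaves to 116° in the transition state and to 118° in the form it reaches.

What does the passage cost in energy? The scale is gas-phase electronic energy, from the starting minimum. The calculation yields a climb of 35.3 kcal/mol to the saddle point. One starting conformer underlies the barrier. For the barrier the guess stood at 18.0 kcal/mol, 17.3 kcal/mol too low. The potential imitates ωB97M-V/def2-TZVPD. The end lies 4.1 kcal/mol above the start, which leaves a barrier of 31.2 kcal/mol for the way back. A second flat form, C12 beside C5, was left out.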